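Notes on this ring opening, groups on the reacting atoms as drawn in `FC(F)(F)[C:1]1=[CH:8][C@H:7](Oc2ccccc2)[O:6]1>>FC(F)(F)[C:1](/[CH:8]=[CH:7]/Oc1ccccc1)=[O:6]`: C1 carries the trifluoromethyl group, C7 carries a phenoxy group and one hydrogen, and C8, the atom between them, carries one hydrogen. O6 joins C1 to C7 and bears nothing else. That puts two oxygens on C7, the ring oxygen O6 and the oxygen of the phenoxy group. The phenyl ring hangs on that second oxygen, and the trifluoromethyl carbon is bonded straight to C1.

The reactant is a four-membered ring of three carbons and one oxygen, with one carbon-carbon double bond in it. C1 and C8 are the two ends of that double bond. C7 is the saturated ring carbon and the one stereocentre in the drawing.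

One bond goes: O6-C7 breaks and the ring opens. C1-C8 drops to a single bond, while O6-C1 rises to a double bond and C8-C7 rises to a double bond. The product is an open chain: C1 is now a ketone carbon with O6 as its carbonyl oxygen, and the new double bond at C7 is drawn in the (E) form, with the stereocentre gone.

For this reaction's class there is a card (a summary in numbers, counted over reactions of one class), made from 54 reactions that we computed ourselves; as drawn, each is a four-electron ring opening of a 2H-oxete; these reactions all start from a 2H-oxete with a group at position 2, the saturated carbon, a 3-methyl or 4-methyl-2H-oxete with a group at position 2, a 2-methyl-2H-oxete with a group at position 3 or 4, or a 2H-oxete with a trifluoromethyl group at position 4 and a group at position 2; for each the path counted is the one that forms the new stereogenic double bond in the (E) form. A barrier counts from the minimum at the reactant end of the path; all energies are electronic, at ωB97M-V/def2-TZVP//B3LYP-D3(BJ)/def2-SVP in the gas phase. The card's barriers have a median of 21.2 kcal/mol; eight of ten lie between 15.2 kcal/mol and 27.5 kcal/mol. With each member left out in turn, the median of the others misses its barrier by 3.9 kcal/mol on the mean and comes within two kcal/mol for 31% of them. This reaction's own estimate, made without it, is 21.3 kcal/mol. For this reaction the calculation gives a barrier of 12.1 kcal/mol. Of the card's barriers eight in ten fill a range, and this one lies under its lower end. The estimate is 9.2 kcal/mol too high; this miss is larger than the card's mean error, 3.9 kcal/mol. At the saddle point, O6-C7: between 1.96 Å and 2.01 Å in eight of ten of the card's reactions, 1.98 Å by the card's estimate, 1.99 Å in the calculation.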